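In `OC/[CH:2]=[CH:3]/[CH2:4][O:6][CH:1]=[CH2:9]>>OC[C@@H:2]([CH2:9][CH:1]=[O:6])[CH:3]=[CH2:4]`, C9-C2 forms and O6-C4 breaks. Those are the two bonds to keep an eye on, so start by finding them in the starting material. Read it along its chain. C9 is the methylene end of a vinyl group, and C1 is the vinyl carbon that carries the ether oxygen O6. O6 ties that vinyl group to C4, a methylene carbon, and C4 is joined to C3, which is double-bonded to C2. C2 carries the hydroxymethyl group. So the starting material is an allyl vinyl ether with a primary alcohol on the allyl part, and this is the layout of a Claisen rearrangement.

Count along the chain C9, C1, O6, C4, C3, C2 and you get six atoms, with a double bond at each end and O6-C4 in the middle. The two ends of the chain, C9 and C2, are the atoms that have to meet. In the same step, C1-O6 rises to a double bond, C4-C3 rises to a double bond, C9-C1 drops to a single bond and C3-C2 drops to a single bond. The starting material has two carbon-carbon double bonds, C9-C1 and C3-C2. The product has one carbon-carbon double bond, C4-C3, and one carbon-oxygen double bond, C1-O6.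

What comes out is an aldehyde at C1, with O6 as its carbonyl oxygen and C9 as the methylene carbon next to it. C3 and C4 make up a vinyl group on C2. C2 is a stereocentre in the product, with a hydrogen, the hydroxymethyl group, the vinyl group and C9 around it. One molecule goes in and one molecule comes out, with no reagent to account for. At the saddle point the reacting atoms form a ring of six atoms, a boat.

Each number in a solvent rests on single points at the gas-phase geometries, in electronic energy at B3LYP-D3(BJ)/def2-SVP, and is set against the gas phase; the barrier is counted from the minimum at the reactant end of the path; up to 0.5 kcal/mol counts as about the same. For this rearrangement the calculation finds a barrier of 30.1 kcal/mol in the gas phase. With the conductor-like model, acetonitrile lowers the barrier by 1.2 kcal/mol; toluene lowers it by 0.6 kcal/mol. With SMD, acetonitrile lowers the barrier by 1.1 kcal/mol; toluene lowers it by 0.6 kcal/mol. Which of the two continuum models is used, the conductor-like one or SMD, moves the barrier by no more than 0.5 kcal/mol for either solvent. The hydroxyl oxygen lies outside the chain of six atoms in both drawn structures. Charges are IAO charges. The labelled atoms are the six chain atoms C9, C1, O6, C4, C3 and C2, and at them C9-C2 forms, O6-C4 breaks, C1-O6 and C4-C3 each rise to a double bond, and C9-C1 and C3-C2 each drop to a single bond. The labelled atoms bear 0.17 e more charge, whatever its sign, at the transition state than at the reactant end of the path. Take 100 steps computed alike whose labelled atoms bear over 0.10 e more charge, signs aside, at the transition state: acetonitrile in the conductor-like model lowers the barrier in 64 of them, leaves it about the same in 20 and raises it in 16; this step is among the 64 with the lower barrier; in SMD acetonitrile lowers this step's barrier.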